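`CC(=O)N(C)c1ccccc1[C:9]1=[CH:2][C:8](=[O:4])[C:6](=[O:10])[O:5]1>>CC(=O)N(C)c1ccccc1[C:9]([CH:2]=[C:8]=[O:4])=[O:5].[C-:6]#[O+:10]`

`c1ccc([C:9]2=[CH:2][C:8](=[O:4])[C:6](=[O:10])[O:5]2)c(C2OCCO2)c1>>c1ccc([C:9]([CH:2]=[C:8]=[O:4])=[O:5])c(C2OCCO2)c1.[C-:6]#[O+:10]`

The two reactions drawn here belong to one class: read from left to right, each is a loss of carbon monoxide from a furan-2,3-dione to an alpha-oxoketene.

The two reactants differ at one place: the substituent on the benzene ring is an acetyl(methyl)amino group in the acetyl(methyl)amino member and a 1,3-dioxolan-2-yl group in the 1,3-dioxolan-2-yl member. Each reactant also holds a five-membered ring of four carbons and one oxygen. This ring runs from O5 through C9, C2, C8 and C6 back to O5. C9 carries the benzene ring and is doubly bonded to C2, which bears the ring's one hydrogen, while C8 carries the carbonyl oxygen O4 and C6 the carbonyl oxygen O10. In both reactions, O5-C6 and C6-C8 break and no bond forms. The ring opens, and C6 departs with O10 as carbon monoxide. O5-C9 rises to a double bond, C2-C9 drops to a single bond, C8-C2 rises to a double bond, and C6-O10 rises to a triple bond. In the acetyl(methyl)amino member, a nitrogen bearing a methyl and an acetyl group is attached to the benzene ring; in the 1,3-dioxolan-2-yl member, the attached atom is the ring carbon between the two oxygens of the dioxolane. Either way, the group stands on the benzene carbon neighbouring the one that carries C9, further off from the reacting atoms. Each reaction gives carbon monoxide and the alpha-oxoketene, which keeps the benzene ring and its group on C9.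

A barrier means, for both members, the height above the reactant at its lowest located minimum; no lower barrier is named where the two lie within 1.0 kcal/mol; the energies at both levels rest on the geometries optimised at B3LYP-D3(BJ)/def2-SVP; the numbers compared are electronic energies in the gas phase.

At M06-2X/def2-TZVP the calculation gives 28.8 kcal/mol for the acetyl(methyl)amino member and 30.6 kcal/mol for the 1,3-dioxolan-2-yl member; between the two lies a gap of 1.8 kcal/mol, the acetyl(methyl)amino member being the lower.

For the acetyl(methyl)amino member the barrier at ωB97M-V/def2-TZVP is 27.7 kcal/mol, for the 1,3-dioxolan-2-yl member it is 29.1 kcal/mol; between the two lies a gap of 1.4 kcal/mol, the acetyl(methyl)amino member being the lower.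

From M06-2X/def2-TZVP to ωB97M-V/def2-TZVP the acetyl(methyl)amino member's barrier moves by -1.1 kcal/mol and the 1,3-dioxolan-2-yl member's by -1.5 kcal/mol; the 1,3-dioxolan-2-yl member's barrier less the acetyl(methyl)amino member's makes a gap of +1.8 kcal/mol before the change and of +1.4 kcal/mol after, a move of 0.4 kcal/mol.

With 345 pairs of 238 reactions of this class counted, a single barrier moves by a median of 1.2 kcal/mol, the gap of a pair by a median of 0.2 kcal/mol, signs left aside; eight of ten gaps stay within 0.6 kcal/mol; among the 196 pairs with a called gap at M06-2X/def2-TZVP the order is the same at ωB97M-V/def2-TZVP for 186, the other way round for none and too close to call for 10; the count takes in this pair too.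

As for a further pair of this class, take the gap at M06-2X/def2-TZVP as the estimate of the gap at ωB97M-V/def2-TZVP, usually to within 0.6 kcal/mol; a barrier by itself moves by 1.2 kcal/mol in the median, at least twice as far as a gap (0.2 kcal/mol); none of these numbers says how accurate either level is.

This pair's gap moves by 0.4 kcal/mol, within the allowance of 0.6 kcal/mol; and the order stands: the lower barrier is the acetyl(methyl)amino member's at M06-2X/def2-TZVP and at ωB97M-V/def2-TZVP.

How often such an estimate holds was counted on some computed cases of the class; for further cases it may hold less often.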